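What do the drawn structures show before any energy is known? The diene `C[C:2]1=[CH:6][CH:4]=[CH:8]C1` is a five-membered ring, and its end C2 bears a methyl group while its other end C8 bears only hydrogen. In `[CH2:1]=[C:7](C#N)C#N` both cyano groups sit on C7, and C1 is a plain methylene end. C2-C7 forms and C8-C1 forms. C6-C4 rises to a double bond, while C2-C6, C4-C8 and C7-C1 each drop to a single bond. The reacting atoms form a ring of six atoms at the transition state.

How high should the climb be? The forecaster reasoned that the cyclic diene is already fixed in its reactive shape and would pay nothing to reach it. It reasoned that the two cyano groups would pull the empty orbital of their partner down, and that the methyl group should help a little as a donor. A low barrier was expected on these grounds. For the reaction energy, the forecaster argued that trading two pi bonds for two sigma bonds should release much energy, and that the two neighbouring quaternary carbons would take some of it back.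

A convention has to be fixed now: energies are given in electronic energy at ωB97M-V/def2-TZVP//B3LYP-D3(BJ)/def2-SVP in the gas phase, unless something else is named, and a barrier is counted from the separated molecules. For the saddle point the calculation finds a 3.7 kcal/mol barrier in electronic energy above the separated molecules at ωB97M-V/def2-TZVP//B3LYP-D3(BJ)/def2-SVP in the gas phase. On the height of that climb, the blind forecast of 10.0 kcal/mol for the barrier in electronic energy above the separated molecules at ωB97M-V/def2-TZVP//B3LYP-D3(BJ)/def2-SVP in the gas phase lies 6.3 kcal/mol over the calculated value. Next, the two sides of the reaction are connected by a reaction energy of -33.1 kcal/mol in electronic energy between the separate, relaxed molecules of the two sides at ωB97M-V/def2-TZVP//B3LYP-D3(BJ)/def2-SVP in the gas phase. The blind forecast of -32.0 kcal/mol for the reaction energy in electronic energy between the separate, relaxed molecules of the two sides at ωB97M-V/def2-TZVP//B3LYP-D3(BJ)/def2-SVP in the gas phase lies 1.1 kcal/mol over the calculated value and counts as a hit.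

From where else can the same saddle point be counted? The two partners form a complex, and from there the computed value is a 10.8 kcal/mol barrier in electronic energy above the complex of the two partners at ωB97M-V/def2-TZVP//B3LYP-D3(BJ)/def2-SVP in the gas phase. How far apart do the two zeros lie at the level of the geometry itself? There, counted from the complex of the two partners the barrier in electronic energy at B3LYP-D3(BJ)/def2-SVP in the gas phase is 9.9 kcal/mol higher than counted from the separated molecules. The depth of the complex is no sharp number here: in a double-zeta basis close partners borrow each other's basis functions, and that lowers both the complex and the transition state by a few kcal/mol against the separated molecules.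

What do other levels make of the same geometries? Set side by side, on the geometries optimised at B3LYP-D3(BJ)/def2-SVP, the saddle point's and those of the minima on both sides, the barrier in electronic energy above the separated molecules in the gas phase comes to -2.9 kcal/mol at B3LYP-D3(BJ)/def2-SVP, -3.9 kcal/mol at B3LYP-D3(BJ)/6-31G(d), 2.7 kcal/mol at M06-2X/def2-TZVP, -2.9 kcal/mol at PBE0-D3(BJ)/def2-TZVP and 3.7 kcal/mol at ωB97M-V/def2-TZVP. Two shifts against the geometry's own level remain to be named. One is that in electronic energy in the gas phase, the change from B3LYP-D3(BJ)/def2-SVP to M06-2X/def2-TZVP//B3LYP-D3(BJ)/def2-SVP raises the barrier, counted from the separated molecules, by 5.6 kcal/mol. As for the other, in electronic energy in the gas phase, the change from B3LYP-D3(BJ)/def2-SVP to PBE0-D3(BJ)/def2-TZVP//B3LYP-D3(BJ)/def2-SVP moves the barrier, counted from the separated molecules, by 0.0 kcal/mol, which counts as about the same.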